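What sits on the reacting atoms? The reaction as drawn is `C[C:4]([O:7][C@H:9](c1ccc(C#N)cc1)[CH:8]=[CH2:5])=[CH2:1]>>C[C:4](=[O:7])[CH2:1][CH2:5]/[CH:8]=[CH:9]\c1ccc(C#N)cc1`. C4 carries a methyl group and the methylene end C1, and it is bonded to O7. C9 carries O7, C8 and an aryl ring with a cyano group in the para position. C8 is joined to the second methylene end, C5.

The step drawn here, read from left to right, is a Claisen-type [3,3]-sigmatropic rearrangement of an allyl vinyl or allyl aryl ether, sulfide or amine.

Which bonds change? C1-C5 forms and O7-C9 breaks. C4-O7 rises to a double bond, and so does C9-C8. C1-C4 drops to a single bond, and so does C8-C5. At the transition state the reacting atoms form a ring of six atoms, in the boat form.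

What should the structures lead one to anticipate? The forecaster reasoned that a boat path would cost more than a chair path. The forecaster reasoned that the aryl group on C9 would stabilise the character developing there as O7-C9 loosens. The cyano group should weaken that help slightly. The step was expected to run downhill. The forecaster argued that the new ketone and the conjugation of C9-C8 with the aryl ring would add to that drive. The cis alkene should trim it.

How high is the climb? The setting, unless another is named: electronic energy, ωB97M-V/def2-TZVP//B3LYP-D3(BJ)/def2-SVP, the gas phase, with a barrier measured from the reactant at its lowest located minimum. The calculation gives the step a barrier of 35.3 kcal/mol at ωB97M-V/def2-TZVP//B3LYP-D3(BJ)/def2-SVP in the gas phase, in electronic energy, above the reactant at its lowest located minimum. The blind forecast of 31.0 kcal/mol for the barrier in electronic energy above the reactant at its lowest located minimum at ωB97M-V/def2-TZVP//B3LYP-D3(BJ)/def2-SVP in the gas phase was 4.3 kcal/mol too low.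

From where is the climb counted? The minimum at the reactant end of the path is a starting point of its own. From there the saddle point stands at a barrier of 30.3 kcal/mol at ωB97M-V/def2-TZVP//B3LYP-D3(BJ)/def2-SVP in the gas phase, in electronic energy, above the minimum at the reactant end of the path.

What does the method contribute? Level after level on the same structures (the saddle point and the minima on both sides, from B3LYP-D3(BJ)/def2-SVP), the barrier in electronic energy above the reactant at its lowest located minimum in the gas phase reads 28.1 kcal/mol at B3LYP-D3(BJ)/def2-SVP, 28.8 kcal/mol at B3LYP/6-31G(d), 33.6 kcal/mol at ωB97X-D/6-311+G(d,p), 34.6 kcal/mol at ωB97X-D/def2-TZVP and 35.3 kcal/mol at ωB97M-V/def2-TZVP. Set against B3LYP-D3(BJ)/def2-SVP, B3LYP/6-31G(d)//B3LYP-D3(BJ)/def2-SVP moves the barrier, counted from the reactant at its lowest located minimum, by 0.7 kcal/mol: the two values count as about the same; both barriers are in electronic energy in the gas phase. Next in the row, set against B3LYP-D3(BJ)/def2-SVP, ωB97X-D/6-311+G(d,p)//B3LYP-D3(BJ)/def2-SVP raises the barrier, counted from the reactant at its lowest located minimum, by 5.5 kcal/mol; both barriers are in electronic energy in the gas phase. The row goes on: set against B3LYP-D3(BJ)/def2-SVP, ωB97X-D/def2-TZVP//B3LYP-D3(BJ)/def2-SVP raises the barrier, counted from the reactant at its lowest located minimum, by 6.5 kcal/mol; both barriers are in electronic energy in the gas phase.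

Last comes the surrounding medium, in four continuum models. First, at B3LYP-D3(BJ)/def2-SVP, in electronic energy, a conductor-like polarizable continuum model of toluene in place of the gas phase moves the barrier, counted from the reactant at its lowest located minimum, by 0.1 kcal/mol: the two values count as about the same. Then at B3LYP-D3(BJ)/def2-SVP, in electronic energy, the SMD (solvation model based on density) continuum model of toluene in place of the gas phase moves the barrier, counted from the reactant at its lowest located minimum, by 0.6 kcal/mol: the two values count as about the same. Third, at B3LYP-D3(BJ)/def2-SVP, in electronic energy, a conductor-like polarizable continuum model of acetonitrile in place of the gas phase moves the barrier, counted from the reactant at its lowest located minimum, by 0.3 kcal/mol: the two values count as about the same. Fourth, at B3LYP-D3(BJ)/def2-SVP, in electronic energy, the SMD (solvation model based on density) continuum model of acetonitrile in place of the gas phase moves the barrier, counted from the reactant at its lowest located minimum, by 0.3 kcal/mol: the two values count as about the same.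

Where does the step lead? The step ends at a reaction energy of -20.9 kcal/mol at ωB97M-V/def2-TZVP//B3LYP-D3(BJ)/def2-SVP in the gas phase, in electronic energy, between the reactant and the product, each at its lowest located minimum. The blind forecast of -20.0 kcal/mol for the reaction energy in electronic energy between the reactant and the product, each at its lowest located minimum at ωB97M-V/def2-TZVP//B3LYP-D3(BJ)/def2-SVP in the gas phase was 0.9 kcal/mol too high, which counts as a hit. The path itself closes with a reaction energy of -22.5 kcal/mol at ωB97M-V/def2-TZVP//B3LYP-D3(BJ)/def2-SVP in the gas phase, in electronic energy, between the minima at the two ends of the path. The geometry's own method gives a reaction energy of -23.2 kcal/mol at B3LYP-D3(BJ)/def2-SVP in the gas phase, in electronic energy, between the minima at the two ends of the path.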